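`O=C1CC[N+:5](=[CH2:2])[N-:4]1.COC(=O)C[C:3]#[CH:9]`

Next to the reacting nitrogen N4 in `O=C1CC[N+:5](=[CH2:2])[N-:4]1` stands the ring carbonyl group, and N4 carries a formal negative charge. Its ring neighbour N5 carries a formal positive charge and holds C2, a methylene end joined to N5 by a double bond. The ring has five atoms: N4, N5, two methylene carbons and the carbonyl carbon. In `COC(=O)C[C:3]#[CH:9]` the triple bond C3-C9 stands at the end of the chain: C9 bears one hydrogen, and C3 bears a methylene group joined to the methyl ester group. The step as drawn is `O=C1CC[N+:5](=[CH2:2])[N-:4]1.COC(=O)C[C:3]#[CH:9]>>COC(=O)C[C:3]1=[CH:9][N:4]2C(=O)CC[N:5]2[CH2:2]1`. The step drawn here, read from left to right, is a 1,3-dipolar cycloaddition of an azomethine imine to an alkyne. C2 of the azomethine imine bonds to C3 of the alkyne in the new bond C2-C3, and N4 bonds to C9 in the new bond N4-C9. C2-N5 drops to a single bond. C3-C9, triple in the alkyne, is a double bond in the product. Neither nitrogen carries a formal charge in the product, whose new five-membered ring runs through C2, C3, C9, N4 and N5 and shares N4 and N5 with the old ring. C2 is now a methylene group between N5 and C3, C9 bears its hydrogen and sits on N4, and C3 bears the methylene group of the ester side chain. B3LYP-D3(BJ)/def2-SVP for energies, geometries and harmonic frequencies alike, ideal gases at 298.15 K and 1 atm each; in this class two molecules meet at the saddle point, and barriers count from the separated molecules. The Gibbs free energy of activation is the electronic barrier plus the changes in zero-point energy and thermal enthalpy, plus the entropy term, which is minus the temperature times the change in entropy. This step's correction, +14.9 kcal/mol, is the barrier in free energy, 17.6 kcal/mol, less the electronic barrier, 2.7 kcal/mol. Taken alone the entropy term amounts to +14.0 kcal/mol; joining two freely moving molecules into one unit at the saddle point trades translation and rotation for vibration. The class is counted over 392 steps: their median correction is +13.9 kcal/mol, and four in five of them fall between +12.7 kcal/mol and +15.4 kcal/mol; the step told here lies inside that range. Once 13.9 kcal/mol was added, the electronic barrier came within the margin, 1.5 kcal/mol, of the barrier in free energy in at least four of five counted steps; estimate a further step likewise. Applied here the rule yields 16.6 kcal/mol, the calculation 17.6 kcal/mol; that leaves 1.0 kcal/mol, which is inside the margin.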